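Which groups sit on the reacting atoms? In `C[C:7](=[O:3])[C@@H:8](C(F)(F)F)[SiH3:9]>>C/[C:7]([O:3][SiH3:9])=[CH:8]\C(F)(F)F`, the carbonyl carbon C7 carries a methyl group, and its neighbour C8 carries a trifluoromethyl group, one hydrogen and the silyl group, whose silicon is Si9.

The step drawn here, read from left to right, is a 1,3-shift of a silyl group from carbon to oxygen.

What is each molecule? The left side is a ketone, with O3 double-bonded to C7 and with Si9 on C8. The right side is a silyl enol ether, in which O3 links C7 to Si9 and a carbon-carbon double bond joins C7 and C8.

Which bonds are new and which are gone? Si9-O3 forms and Si9-C8 breaks. C8-C7 rises to a double bond, and C7-O3 drops to a single bond.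

What becomes of C8 as a stereocentre? That stereocentre is gone on the product side, where C8 is an alkene carbon bearing the trifluoromethyl group and one hydrogen.

All energies are electronic energies in the gas phase; a reaction energy is the difference between the reactant and the product, each at its lowest located minimum; one set of geometries, optimised at B3LYP-D3(BJ)/def2-SVP, serves both levels.

At B3LYP-D3(BJ)/def2-SVP this step's reaction energy is -7.2 kcal/mol; at B3LYP-D3(BJ)/def2-TZVP it is -10.8 kcal/mol; the shift is -3.6 kcal/mol.

Over 203 counted steps of this class, the same change of level shifts the reaction energy by -2.5 kcal/mol in the median, by -3.3 kcal/mol to -1.8 kcal/mol in eight of ten; this step is among those counted and lies under that span.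

For a further step in this class, the reaction energy at B3LYP-D3(BJ)/def2-TZVP is estimated as the one at B3LYP-D3(BJ)/def2-SVP less 2.5 kcal/mol; the margin is 0.8 kcal/mol, as far as that span reaches from the median; what the margin covers is the shift's spread among the counted steps, not the error of either level.

Worked on this step, -7.2 kcal/mol less 2.5 kcal/mol makes -9.7 kcal/mol, where B3LYP-D3(BJ)/def2-TZVP gives -10.8 kcal/mol, a gap of 1.1 kcal/mol, outside the margin.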